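`CCC/[C:6](C)=[S+:9]/[O-:1].CC(C)[C:7]#[CH:2]`

Five atoms make up the ring in which the bonds change: C6, S9 and O1 from one molecule, C7 and C2 from the other. The first molecule, `CCC/[C:6](C)=[S+:9]/[O-:1]`, holds a three-atom unit: C6 is doubly bonded to S9, and S9 carries O1. As drawn, S9 has a formal positive charge and O1 a formal negative one. C6 has two carbon groups on it, a methyl group and a straight propyl chain, and the double bond is drawn with the propyl chain trans to O1. The second molecule, `CC(C)[C:7]#[CH:2]`, has a terminal triple bond between C7 and C2. C2 carries a single hydrogen, and C7 carries an isopropyl group, attached through its branching carbon.

The two molecules join at both ends of that three-atom unit. The carbon end of the first, C6, attaches to the substituted carbon of the second, C7, and C6-C7 forms. At the other end, the oxygen attaches to the carbon that carries the hydrogen, and O1-C2 forms. In the same step C6-S9 drops to a single bond, and C7-C2 goes from a triple to a double bond. No bond breaks as drawn: S9 stays attached to both C6 and O1, so the ring closes through sulfur. The formal charges are gone from the drawn product.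

The product, `CCC[C@@:6]1(C)[S:9][O:1][CH:2]=[C:7]1C(C)C`, is a neutral five-membered ring running C6, S9, O1, C2, C7 and back to C6. It holds one sulfur, one oxygen and three carbons. The methyl group and the propyl chain both stay on C6, now a saturated ring carbon bonded to S9 and C7, and a stereocentre drawn in one configuration. The isopropyl group stays on C7, one end of the ring double bond. C2 keeps its hydrogen and forms the other end of that double bond, with O1 as its ring neighbour.

A card of this reaction's class is counted over 33 reactions that we have computed ourselves, each with a path that joins its two ends; each is, as drawn, a 1,3-dipolar cycloaddition of a sulfine (a thiocarbonyl oxide) to an alkyne; all of them are computed here along the path that bonds the substituted carbon of the alkyne to the carbon end of the dipole, and vary in the group trans to the oxygen on the thiocarbonyl S-oxide's methyl-bearing carbon and in the group on the triple bond. A barrier counts from the separated molecules; all energies are electronic, at ωB97M-V/def2-TZVP//B3LYP-D3(BJ)/def2-SVP in the gas phase. From 17.0 kcal/mol to 23.7 kcal/mol run the middle eight tenths of the card's barriers; the median of all is 19.5 kcal/mol. With each member left out in turn, the median of the others misses its barrier by 1.9 kcal/mol on the mean and comes within two kcal/mol for 64% of them. Made without this reaction, the estimate is 19.5 kcal/mol. The calculation gives a barrier of 26.1 kcal/mol. That lies over the upper end of the span of the card's middle eight tenths. The estimate is 6.6 kcal/mol too low; this miss is larger than the card's mean error, 1.9 kcal/mol. At the saddle point, C6-C7 measures 2.32 Å to 2.54 Å in eight of ten of the card's reactions, 2.42 Å by the card's estimate and 2.31 Å in the calculation; O1-C2 measures 1.90 Å to 2.04 Å in eight of ten of the card's reactions, 1.97 Å by the card's estimate and 2.05 Å in the calculation. Judged by how far the bond changes have come, the transition state is early.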